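In `CNC(=O)[C@H:9]([CH3:6])[O:2][C:8](SC)=[S:4]>>CNC(=O)[CH:9]=[CH2:6].CS[C:8](=[O:2])[SH:4]`, which bonds have to be made and broken, and how much does the barrier of this step depend on the kind of calculation, with what allowance on a next step of its class?

One bond has to be made, H6-S4, and two have to be broken, H6-C6 and C9-O2. As drawn, from left to right, this step is a Chugaev elimination.

Let us go through the molecule that carries these bonds. There is one reactant, `CNC(=O)[C@H:9]([CH3:6])[O:2][C:8](=[S:4])SC`. At one end stands an amide whose nitrogen bears a methyl group. The amide carbonyl carbon is joined to C9, a stereocentre as drawn. C9 bears four groups: one hydrogen, that amide carbonyl carbon, the methyl carbon C6, and O2. H6 is one of the three hydrogens on C6. O2 links C9 to C8, and C8 carries O2, a double bond to S4, and a methylthio group. None of the bonds inside the amide group or the methylthio group is among those that change.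

Now follow the chain from S4 through C8, O2 and C9 to C6, which holds H6. At the saddle point these reacting atoms form a ring of six atoms, with H6 between C6 and S4.

One molecule gives two. One product, `[CH2:6]=[CH:9]C(=O)NC`, has C6-C9 as a double bond: C9 now bears one hydrogen and the amide group, and C6 bears two hydrogens. The other product, `CS[C:8](=[O:2])[SH:4]`, has O2-C8 as a double bond and C8-S4 as a single bond, and S4 bears the former H6.

On geometries from B3LYP-D3(BJ)/def2-SVP throughout: electronic energies in the gas phase, with barriers from the reactant at its lowest located minimum. This step's barrier is 38.6 kcal/mol at B3LYP/def2-SVP and 36.6 kcal/mol at B3LYP-D3(BJ)/def2-SVP: it moves by -2.0 kcal/mol. The class's own record, 105 steps computed alike: a median move of -0.4 kcal/mol, eight of ten from -1.7 kcal/mol to +0.7 kcal/mol: this step lies under the lower end of that span. Between B3LYP/def2-SVP and B3LYP-D3(BJ)/def2-SVP the class's median move is small, -0.4 kcal/mol: on a next step of this class computed alike it is the allowance that counts: 1.3 kcal/mol around the barrier at B3LYP/def2-SVP with the median added, as in eight of ten or more of these steps. On this step itself 38.6 kcal/mol with the median added gives 38.2 kcal/mol, 1.6 kcal/mol from the 36.6 kcal/mol at B3LYP-D3(BJ)/def2-SVP: outside that allowance; without the median added the miss is 2.0 kcal/mol; this step is one of the 105 steps counted.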